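`[CH2:9]=[CH:4][CH:2]=[CH2:6].Fc1ccc(C[CH:7]=[O:5])cc1`

Both reactions start from the same diene, `[CH2:9]=[CH:4][CH:2]=[CH2:6]`, and both bring it to an aldehyde group. The labels run the same way in each. C9 and C6 are the two ends of the diene, C4 and C2 its middle, C7 the aldehyde carbon and O5 the aldehyde oxygen. I write out the 4-fluorophenyl case: `[CH2:9]=[CH:4][CH:2]=[CH2:6].Fc1ccc(C[CH:7]=[O:5])cc1>>Fc1ccc(C[C@H:7]2[CH2:9][CH:4]=[CH:2][CH2:6][O:5]2)cc1`. Then the dimethylcarbamoyl case: `[CH2:9]=[CH:4][CH:2]=[CH2:6].CN(C)C(=O)C[CH:7]=[O:5]>>CN(C)C(=O)C[C@@H:7]1[CH2:9][CH:4]=[CH:2][CH2:6][O:5]1`.

I read the bonds off the drawing. C9-C7 forms. C6-O5 forms. C7-O5 drops to a single bond. C9-C4 and C2-C6 drop to single bonds. C4-C2 rises to a double bond. The product is a six-membered ring that holds O5, with a carbon-carbon double bond between C4 and C2.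

Now the change. One group differs: 4-fluorophenyl in one member, dimethylcarbamoyl in the other. Neither group stands on a reacting atom. Each hangs on the methylene bonded to C7. That methylene gains no bond and loses none, and it sits next to an atom that does. The group is one bond beyond it.

I have two questions. How high is the barrier in each member? And what differs at the transition state, at the bond nearest the group or at the other end of the aldehyde?

Energies come in here. What follows is electronic energy at ωB97M-V/def2-TZVP on geometries from B3LYP-D3(BJ)/def2-SVP in the gas phase, with each barrier counted from the separated molecules, wherever nothing else is named. As for the barrier, from the dimethylcarbamoyl member to the 4-fluorophenyl member the barrier in electronic energy above the separated molecules at ωB97M-V/def2-TZVP//B3LYP-D3(BJ)/def2-SVP in the gas phase goes up by 1.3 kcal/mol, from 23.7 kcal/mol to 25.0 kcal/mol.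

Now each transition state. In both members the reacting atoms form a ring of six atoms, and the shape is exo. The transition state is central in both members.

The methylene with the group is on C7. The bond to ask about now is C9-C7: how long is it in each member, and how far has it come? Then C6-O5, at the oxygen end of the aldehyde, with the same two questions. And how evenly do the two forming bonds change? Bond orders are Wiberg bond orders in the IAO basis, at B3LYP-D3(BJ)/def2-SVP. For these questions the calculation finds that the two members are about the same in the C9-C7 distance, the C6-O5 distance, the mean share of their change in bond order that the two forming bonds have made and the synchronicity, all at the transition state.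

Where does the step end? Both products hold the new ring, with the group still on the methylene at C7. The reaction energy in electronic energy between the separate, relaxed molecules of the two sides at ωB97M-V/def2-TZVP//B3LYP-D3(BJ)/def2-SVP in the gas phase for the dimethylcarbamoyl member, -28.3 kcal/mol, and that for the 4-fluorophenyl member, -28.2 kcal/mol, are about the same.

I go back to the barrier for one last look, now with the geometry's own method. The barrier in electronic energy above the separated molecules at B3LYP-D3(BJ)/def2-SVP in the gas phase for the 4-fluorophenyl member, 18.7 kcal/mol, is higher than that for the dimethylcarbamoyl member, 17.2 kcal/mol.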